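`CC(C)(C1CCC1)[c:3]1[n:4][s:6][c:8](=O)[o:9]1`

Note to self, the groups: C3 carries a carbon with two methyl groups and a cyclobutyl ring on it, and C8 carries a carbonyl oxygen, in `CC(C)(C1CCC1)[c:3]1[n:4][s:6][c:8](=O)[o:9]1>>CC(C)(C1CCC1)[C:3]#[N+:4][S-:6].O=[C:8]=[O:9]`. The step drawn here, read from left to right, is a loss of carbon dioxide from a 1,3,4-oxathiazol-2-one to a nitrile sulfide. N4 and S6 carry no group of their own. On the left stands one molecule, a five-membered ring with the alkyl group on one ring carbon and the carbonyl on the other. Going round it, C3 is bonded to N4 and O9, N4 to S6, and S6 to C8, which also holds O9. On the right stand two molecules. One is an open chain: the alkyl group on C3, then N4, then S6 at the end. N4 has a formal positive charge and S6 a formal negative charge. The other is carbon dioxide, built from C8, O9 and the carbonyl oxygen. Two ring bonds are gone on the product side, C3-O9 and S6-C8. No bond on that side joins atoms that were apart in the reactant. C3-N4 is a triple bond in the chain, and C8-O9 rises to a double bond. A reaction energy is the difference between the separate, relaxed molecules of the two sides; the comparison is of electronic energies in the gas phase; one set of geometries, optimised at B3LYP-D3(BJ)/def2-SVP, serves both levels. The reaction energy of this step is 15.4 kcal/mol at M06-2X/def2-TZVP, 19.9 kcal/mol at ωB97M-V/def2-TZVP; that is a shift of +4.5 kcal/mol. In this class, with 261 steps counted, the shift has a median of +4.7 kcal/mol, eight of ten from +4.4 kcal/mol to +5.0 kcal/mol; this step is among those counted and lies inside that span. For a further step in this class, add 4.7 kcal/mol to its reaction energy at M06-2X/def2-TZVP to estimate the one at ωB97M-V/def2-TZVP, allowing 0.3 kcal/mol, that span's farthest reach from its median; it is the shift's spread that the margin measures: how near either level comes to the true value is another matter. Worked on this step, 15.4 kcal/mol plus 4.7 kcal/mol makes 20.1 kcal/mol; the value computed at ωB97M-V/def2-TZVP is 19.9 kcal/mol, 0.2 kcal/mol away, inside the margin.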